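A scheme deserves belief only once each labelled atom has been checked against its neighbours. The drawing to check is `[H]/[N:13]=[C:9]1\OC[C@@H:8]1[OH:3]>>C1[O+]=[C:9]([NH2:13])[C@H:8]1[O-:3]`. Call it the first reaction. Its reactant is a ring of four atoms, three carbons and one oxygen. In `[H]/[N:13]=[C:9]1\OC[C@@H:8]1[OH:3]` the ring runs from C9 to the ring oxygen, on to a methylene carbon, then to C8 and back to C9. C9 is the ring carbon that carries an exocyclic double bond to N13, and N13 is an imine nitrogen with one hydrogen of its own. C8 is the stereocentre next to C9; it carries one hydrogen and the hydroxyl group. O3 is the oxygen of that hydroxyl group and H3 is its hydrogen. There are five named atoms, N13, C9, C8, O3 and H3, and they run in an unbroken chain from the nitrogen through two ring carbons to the hydroxyl hydrogen.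

What changes? O3-H3 breaks and N13-H3 forms: the hydrogen leaves the hydroxyl oxygen and ends on the imine nitrogen. C9-N13 drops to a single bond. The product, `C1[O+]=[C:9]([NH2:13])[C@H:8]1[O-:3]`, keeps the ring. New in it are an amino group on C9, with N13 now holding two hydrogens; a double bond from C9 to the ring oxygen, which is drawn with a positive formal charge; and a negative formal charge on O3, which is left bare of hydrogen. C8 keeps its hydrogen, its two ring neighbours and its oxygen. A check on the bookkeeping: five hydrogens stand on each side of the arrow, and no atom enters or departs.

Now `C=[C:7]=[C:10](O)[CH:6]=[O:11]>>C=[C:7]1[O:11][CH:6]=[C:10]1O`, the second reaction. Its reactant, `C=[C:7]=[C:10](O)[CH:6]=[O:11]`, is an open chain. A terminal methylene carbon is double-bonded to C7, and C7 is double-bonded in turn to C10: C7 is the central carbon of an allene. C10 carries a hydroxyl group and the aldehyde carbon C6. C6 holds one hydrogen and a double bond to O11, the carbonyl oxygen. There are four named atoms, C7, C10, C6 and O11, again a chain, with C7 and O11 at its ends.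

C7-O11 forms, and the chain ends are joined. C10-C7 drops to a single bond, C10-C6 rises to a double bond, and C6-O11 drops to a single bond. The product, `C=[C:7]1[O:11][CH:6]=[C:10]1O`, holds a ring made of C7, O11, C6 and C10. It is a ring of four atoms, three carbons and one oxygen. The terminal methylene group stays double-bonded to C7 and now stands outside the ring; the hydroxyl group stays on C10, hydrogen and all. Four hydrogens stand on each side of the arrow, each on the atom where it began. No formal charge appears on either side of the drawing.

Where are the two alike, read off the drawings alone? Each shows, somewhere, a four-membered ring of three carbons and one oxygen; each has a hydroxyl group; each has, at some stage, a double bond from a ring carbon to an atom outside the ring. The drawings part in much else. The first reaction has its ring from the start and keeps it; the second reaction builds its ring. The first reaction contains nitrogen and ends with two formal charges; the second reaction has neither. In the first reaction the hydroxyl hydrogen moves; in the second reaction the hydroxyl group is a bystander, and all four named atoms are carbon or oxygen. Sorting the two by what goes in, what comes out and which atoms change partners, in the first reaction a hydrogen is among the atoms whose bonds form or break, in the second reaction none is; both start from one molecule and end as one.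

Each barrier is counted from the minimum at the reactant end of the path; all stand at ωB97M-V/def2-TZVP on geometries from B3LYP-D3(BJ)/def2-SVP in the gas phase. Zero-point and thermal terms come from a frequency calculation at B3LYP-D3(BJ)/def2-SVP, at 298.15 K. The barrier of the first reaction, kind by kind, in kcal/mol: 41.8 (electronic energy), 38.9 (with zero-point energy), 38.5 (enthalpy), 39.5 (free energy, harmonic, 1 atm), 39.5 (free energy, low modes after Grimme, 1 M). The barrier of the second reaction, kind by kind, in kcal/mol: 41.1 (electronic energy), 40.4 (with zero-point energy), 39.9 (enthalpy), 41.2 (free energy, harmonic, 1 atm), 41.2 (free energy, low modes after Grimme, 1 M). Moving the standard state from 1 atm to 1 M leaves both free-energy barriers as they are: in each reaction one species goes in and one saddle point comes out. What is left of the last step once the standard state is set aside, 0.0 in the first reaction and 0.0 kcal/mol in the second, is the low modes' treatment after Grimme.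

With a hydroxyl hydrogen on the move in one drawing and every hydrogen at rest in the other, zero-point energy shifts the first reaction's barrier by -2.9 and the second reaction's by -0.7 kcal/mol; 2.2 kcal/mol lies between the two steps, and the lower one is the first reaction's. Bonds to hydrogen can be counted off each reactant drawing, and in the calculation the first reaction has five modes above 2,500 cm-1 in the reactant and four at the saddle point; the second has four and four; in both the first count equals the number of bonds to hydrogen atoms. Sorted into the bonds to hydrogen and everything else, the modes above 2,500 cm-1 move the first reaction's barrier by -5.4 and the second's by +0.6 kcal/mol: the first reaction's part is the lower by 6.0 kcal/mol; all other modes together move the first's by +2.5 and the second's by -1.3 kcal/mol. Placed among other pairs in which one partner alone moves a hydrogen, as in 79 of 100 pairs of this kind, the reaction with a hydrogen among the atoms whose bonds form or break has the lower zero-point step. The modes above 2,500 cm-1 are the stretches of the bonds to hydrogen; in the first reaction the hydrogen whose bond breaks has no such stretch at the saddle point, and that stretch's zero-point energy comes off the barrier. Against its own kin, shifts of a hydrogen from oxygen to nitrogen, -2.9 kcal/mol is the first reaction's zero-point step; the 250 reactions from one molecule, where a hydrogen goes from oxygen to nitrogen, have a median of -3.2, with the first tenth at -4.1 and the last at -2.3 kcal/mol: it lies between the two tenths. Ring closures get the same test: among the 2,894 reactions from one molecule with no hydrogen among the atoms whose bonds form or break, whose changing bonds close a ring of four, the zero-point step has a median of -1.9 and its first and last tenth at -3.3 and -0.8 kcal/mol: the second reaction's, -0.7 kcal/mol, lies above the last. Hydrogen shift and ring closure, last of all, side by side: in electronic energy the two barriers lie within 1.0 kcal/mol of each other; in free energy (low modes after Grimme, 1 M) the second reaction's is the higher by 1.7 kcal/mol.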